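`C[C:4](C)=[S+:6][O-:2].Fc1ccccc1[C:5]#[CH:8]`

The bonds to be made are C4-C5 and O2-C8, in the reaction `C[C:4](C)=[S+:6][O-:2].Fc1ccccc1[C:5]#[CH:8]>>C[C:4]1(C)[S:6][O:2][CH:8]=[C:5]1c1ccccc1F`. On the way, C4-S6 drops to a single bond, and C5-C8 goes from triple to double. As drawn, from left to right, this step is a 1,3-dipolar cycloaddition of a sulfine (a thiocarbonyl oxide) to an alkyne. Partner A is `C[C:4](C)=[S+:6][O-:2]`, which bears O2, C4 and S6, and partner B is `[CH:8]#[C:5]c1ccccc1F`, which bears C5 and C8.

Next I look at what sits on the reacting atoms. C4 carries two methyl groups, C5 carries the fluorophenyl ring, with its fluorine on the ring carbon next door, and C8 carries a hydrogen. The drawn product is a five-membered ring of three carbons, sulfur and oxygen. For what comes next, charges are IAO charges and bond orders are Wiberg bond orders in the IAO basis, at B3LYP-D3(BJ)/def2-SVP.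

That leaves plain questions for anyone planning this step. Which of the two new bonds has come further at the transition state? Which partner gives up electrons on the way there? What does it cost to bend each partner into shape, how high is the barrier, and where does the step end?

Start with the saddle point itself, which has a single imaginary frequency of 468i cm-1. The optimised structure shows C4-C5 at 2.46 Å and O2-C8 at 1.90 Å at the transition state. For scale, the finished ring has C4-C5 measuring 1.53 Å at the product end of the path and O2-C8 measuring 1.35 Å. Turning to bond orders, the bond order of O2-C8 at the transition state, 0.43, is larger than that of C4-C5, 0.25. Counted as progress toward the product, C4-C5 has covered 25% of the way to its product bond order at the transition state, and O2-C8 has covered 39% of the way to its product bond order. On average the two forming bonds stand at 32% of their change in bond order, with a synchronicity of 0.79 at the transition state. The bonds already present stand at C4-S6 with a bond order of 1.33 at the transition state, C5-C8 with a bond order of 2.38 and S6-O2 with a bond order of 1.08. The transition state is early, and the path has a single stage.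

As for the electrons, partner A has given up 0.05 e of charge at the transition state, and partner B has taken up 0.05 e of charge at the transition state.

Now the energies. The level is ωB97M-V/def2-TZVP//B3LYP-D3(BJ)/def2-SVP in the gas phase, the energies are given in electronic energy and a barrier is counted from the separated molecules, unless something else is named. The calculation gives the step a 23.2 kcal/mol barrier above the separated molecules, in electronic energy at ωB97M-V/def2-TZVP//B3LYP-D3(BJ)/def2-SVP in the gas phase. Bending each partner into shape has its own price: the electronic distortion energy of partner B at B3LYP-D3(BJ)/def2-SVP in the gas phase, 10.6 kcal/mol, is smaller than that of partner A, 14.4 kcal/mol. In the energy balance of the saddle point, the 14.4 kcal/mol of electronic energy to distort partner A, the 10.6 kcal/mol of electronic energy to distort partner B and the electronic interaction energy of -13.3 kcal/mol between them add up to the barrier of 11.7 kcal/mol in electronic energy above the separated molecules at B3LYP-D3(BJ)/def2-SVP in the gas phase. The step ends with a reaction energy of -46.6 kcal/mol between the separate, relaxed molecules of the two sides, in electronic energy at ωB97M-V/def2-TZVP//B3LYP-D3(BJ)/def2-SVP in the gas phase.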